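`[Rh+2:1]<-1<-2<-3<-4(<-[cH]5[cH]4[cH]3[cH]1[cH-]52)([O:6]C(=[O:4])C(C)(C)C)<-[n:3]1c(nnc(-c2ccccc2)c1-c1[cH:5]cccc1)SCC>>[Rh+2:1]<-1<-2<-3<-4<-5(<-[O:6]=C([OH:4])C(C)(C)C)(<-[cH]6[cH]1[cH]4[cH]3[cH-]62)[c:5]1ccccc1-c1c(-c2ccccc2)nnc([n:3]15)SCC`

Take the left-hand form and begin at the far end, with the ethyl group on sulfur. That sulfur sits on a triazine ring, which also carries a phenyl group and an aryl ring on neighbouring carbons. Walk round the triazine to N3, and you reach Rh1. The aryl ring holds H5 on its ortho carbon C5. At the start Rh1 bears cyclopentadienyl and pivalate. Though it is not drawn, at the start C5 is in contact with Rh1. The pivalate sits on the metal through O6, and O4 stands free. What happens here is a carbon-hydrogen cleavage at rhodium in which a bound carboxylate takes the hydrogen. In the drawing Rh1-C5 and H5-O4 form while C5-H5 breaks. The complex carries one positive charge overall, and no counterion was included. The energies and geometries rest on OrbMol v2 (a neural network potential).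

The forecaster, given the drawing, the kind of step and a note on the starting form but no number, first took the unsubstituted cyclopentadienyl ring to leave the cationic metal more electrophilic than a permethylated ring would. With N3 holding the metal firmly and the pivalate held through O6, it saw O4 as free to act as an internal base. It reasoned that the contact between C5 and Rh1 had already paid much of the cost of turning the ring and making room, which pointed to a barrier below that of a fully separated approach. It judged the pivalate a strong base in the gas phase and thought the cationic metal made H5 more acidic, and it pictured a concerted transfer with Rh1-C5 largely formed at the transition state. It placed the hydrogen about midway or slightly nearer carbon, taking the aryl carbon to give an early-to-central transfer. For the overall energy it weighed a strong metal-aryl bond in an unstrained metallacycle, with the neutral acid still held through its carbonyl oxygen, against the lost ionic attraction between metal and carboxylate, and it settled on a step roughly level or slightly downhill.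

Now the calculation, beginning with the geometry. Rh1-C5 runs from 2.51 Å at the start to 2.21 Å at the saddle and to 2.03 Å at the end. For Rh1-C5 in the transition structure the guess was 2.20 Å, 0.01 Å too short. At the start C5-H5 is 1.09 Å, at the transition state 1.28 Å. For C5-H5 at the saddle point the forecast stood at 1.33 Å, 0.05 Å too long. H5-O4 runs from 1.38 Å at the transition state to 0.98 Å at the end. The angle C5-H5-O4 is 162° at the transition state. The angle O6-Rh1-C5 is 100° in the transition structure. Rh1-O6 is 2.01 Å at the start, 2.06 Å at the saddle point and 2.13 Å at the end. Rh1-N3 goes from 2.10 Å at the start to 2.11 Å in the transition structure and to 2.09 Å at the end. The angle N3-Rh1-C5 passes from 78° at the saddle to 78° at the end. In the right-hand form, the former H5 sits on O4, the acid stays on Rh1 through O6, and a new ring runs through Rh1, C5, the two carbons linking the aryl ring to the triazine, and N3.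

Next come the energies. OrbMol v2 imitates ωB97M-V/def2-TZVPD; a small network trained at this level on similar steps corrected the electronic energies. Electronic energies contain no zero-point energy, while a hydrogen moves in this step. The measure is gas-phase electronic energy, from the starting minimum. The step takes a climb of 5.6 kcal/mol to the saddle point. The barrier is that of one starting conformer. The barrier is counted from the form with one free carboxylate arm, not from the chelate. For the barrier the guess stood at 11.0 kcal/mol, 5.4 kcal/mol too high. Counted from the start, the final form is 13.4 kcal/mol lower. The guess for end minus start, -3.0 kcal/mol, proved 10.4 kcal/mol too high.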